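How high is the barrier for this ring to give up dihydrogen, and which of the several numbers quoted is "the barrier"?

Let us begin with the drawing: `N#Cc1cccc([C:1]2=[CH:3][CH2:6]O[CH2:9]2)c1>>N#Cc1cccc(-[c:1]2[cH:3][cH:6]o[cH:9]2)c1.[H][H]`. On the left, C1 carries the cyanophenyl group and is double-bonded to C3. C6 carries H6, C9 carries H9, and both of these carbons stand next to the ring oxygen. The ring holds five atoms, one of them oxygen.

The step drawn here, read from left to right, is a loss of dihydrogen from a five-membered ring (a 1,4-elimination across the ring).

Reading across the arrow, H6-H9 forms. H6-C6 breaks, and C9-H9 breaks. C6-C3 rises to a double bond. C1-C9 rises to a double bond. C3-C1 drops to a single bond.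

Before any calculation, what could one say? The forecaster reasoned that the barrier would be set by the cost of stretching two strong carbon-hydrogen bonds partway toward a hydrogen molecule. The forecaster argued that no orbital-symmetry penalty would apply. The forecaster judged that the cyanophenyl group would stabilize both sides comparably. The forecaster thought the new furan ring would bring only a modest gain. It reasoned that trading two carbon-hydrogen bonds for one hydrogen-hydrogen bond and one additional carbon-carbon pi bond would be uphill in pure electronic energy.

Now for the energies. What follows is electronic energy at ωB97M-V/def2-TZVP on geometries from B3LYP-D3(BJ)/def2-SVP in the gas phase wherever nothing else is named, with each barrier counted from the reactant at its lowest located minimum.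

For the bare climb, the calculation finds a 54.1 kcal/mol barrier in electronic energy above the reactant at its lowest located minimum at ωB97M-V/def2-TZVP//B3LYP-D3(BJ)/def2-SVP in the gas phase. The blind forecast of 52.0 kcal/mol for the barrier in electronic energy above the reactant at its lowest located minimum at ωB97M-V/def2-TZVP//B3LYP-D3(BJ)/def2-SVP in the gas phase was 2.1 kcal/mol too low.

That is one number, and your question was about the others. Zero-point energy comes in next, and the saddle point then stands at a 49.6 kcal/mol barrier in electronic energy with zero-point energy above the reactant at its lowest located minimum at ωB97M-V/def2-TZVP//B3LYP-D3(BJ)/def2-SVP in the gas phase. Enthalpy follows, with a 49.1 kcal/mol barrier in enthalpy above the reactant at its lowest located minimum at ωB97M-V/def2-TZVP//B3LYP-D3(BJ)/def2-SVP in the gas phase.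

Free energy is the next kind, with a 50.3 kcal/mol barrier in free energy (harmonic, 1 atm) above the reactant at its lowest located minimum at ωB97M-V/def2-TZVP//B3LYP-D3(BJ)/def2-SVP in the gas phase. The free energy of activation is the difference in free energy between the transition state and the reactant, and it is the quantity that enters the rate of a step. A different treatment of the low modes brings a 50.2 kcal/mol barrier in free energy (low modes after Grimme, 1 atm) above the reactant at its lowest located minimum at ωB97M-V/def2-TZVP//B3LYP-D3(BJ)/def2-SVP in the gas phase. The standard state is the remaining choice: it brings a 50.3 kcal/mol barrier in free energy (harmonic, 1 M) above the reactant at its lowest located minimum at ωB97M-V/def2-TZVP//B3LYP-D3(BJ)/def2-SVP in the gas phase, and with the low modes treated as before it brings a 50.2 kcal/mol barrier in free energy (low modes after Grimme, 1 M) above the reactant at its lowest located minimum at ωB97M-V/def2-TZVP//B3LYP-D3(BJ)/def2-SVP in the gas phase.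

There is also the question of where the count starts. It can start on the path itself, and there the calculation has a 54.0 kcal/mol barrier in electronic energy above the minimum at the reactant end of the path at ωB97M-V/def2-TZVP//B3LYP-D3(BJ)/def2-SVP in the gas phase.

What remains is the balance between the two sides of the arrow. For the finished molecules, the step carries a reaction energy in electronic energy between the separate, relaxed molecules of the two sides at ωB97M-V/def2-TZVP//B3LYP-D3(BJ)/def2-SVP in the gas phase that comes to 14.6 kcal/mol. The blind forecast of 13.0 kcal/mol for the reaction energy in electronic energy between the separate, relaxed molecules of the two sides at ωB97M-V/def2-TZVP//B3LYP-D3(BJ)/def2-SVP in the gas phase was 1.6 kcal/mol too low, which counts as a hit.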